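`[CoH:5]<-1(<-[P:2](c2ccccc2)(c2ccccc2)c2ccccc2)(<-[C-]#[O+])(<-[C-:4]#[O+])<-[CH:6](C[C@@]2(C(O)=C(C)C(=O)S2)C)=[CH2:3]1`

The organic partner is a terminal alkene, C6-C3, held on Co5 through both carbons, with C6 carrying a chain that ends in a thiolactone ring. That ring bears a hydroxyl group, a methyl group and a thioester carbonyl, and a further methyl group sits on the ring carbon that holds the chain. The step runs as follows: `[CoH:5]<-1(<-[P:2](c2ccccc2)(c2ccccc2)c2ccccc2)(<-[C-]#[O+])(<-[C-:4]#[O+])<-[CH:6](C[C@@]2(C(O)=C(C)C(=O)S2)C)=[CH2:3]1>>[Co:5](<-[C-]#[O+])(<-[P:2](c1ccccc1)(c1ccccc1)c1ccccc1)([C@@H:6](C[C@@]1(C(=C(C)C(S1)=O)O)C)[CH3:3])<-[C-:4]#[O+]`

Arrows in the drawing mark ligand atoms that lend electrons to the metal, and neighbouring carbons with arrows are held side-on as one unit. In the starting complex Co5 carries triphenylphosphine and two carbon monoxide ligands. The origin of both geometries and energies is a neural network potential named OrbMol v2; OrbMol v2 approximates ωB97M-V/def2-TZVPD, and a small network trained at this level on like steps corrected geometries and energies alike. On Co5, P2 starts beside H5, and at the end it still stands beside H5. The change drawn is an insertion of an alkene into a cobalt-hydrogen bond that gives the branched alkyl. In the end structure C6 is bonded to Co5 and C3 has become a methyl group holding the former H5, while the chain and the ring keep their bonds. C3-H5 forms while Co5-H5 and Co5-C3 turn into an agostic contact.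

The forecaster was given the drawing, the kind of step, the method and a note on the starting form, and no number. The forecaster read the start as a five-coordinate hydride holding the alkene, with the phosphine next to H5. It judged that the carbon monoxide ligands withdrew electron density and, mistakenly, that they kept Co5-H5 fairly hydridic, when in fact they make it less hydridic; it also judged that the phosphine strengthened back-donation and held the alkene slightly more firmly, which would raise the barrier a little. It reasoned that the main penalty lay in turning the alkene into the plane containing Co5-H5, at the cost of some back-bonding. It expected that bringing H5 to the terminal carbon C3 would move Co5 onto the substituted carbon C6 and press the ring-bearing chain against the large phosphine, although the ring itself stayed remote from the metal. It judged the product an unsaturated alkyl with only partial compensation from an agostic contact by the new C3-H5 bond, and it therefore expected a roughly neutral or mildly uphill step. It took insertions at late-metal hydrides as easy and added the rotation and crowding costs to that easy base. For the saddle point it pictured an early to middling ring of Co5, H5, C3 and C6, with H5 still bound to the metal, Co5-H5 only modestly stretched and C3-H5 still long, closing late along the path.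

All three points were calculated as singlets. The zero is the starting minimum, with gas-phase electronic energy. The path crosses a 10.6 kcal/mol barrier. The barrier rests on one starting conformer. On the barrier the forecaster gave 13.0 kcal/mol, which is 2.4 kcal/mol too high. The end lies at 0.2 kcal/mol against the start, which counts as level. The electronic energies contain no zero-point energy, while a hydrogen moves in this step.

In the first minimum Co5-H5 is 1.47 Å, at the saddle point 1.49 Å, in the second minimum 1.74 Å. The forecast of 1.53 Å for Co5-H5 at the saddle came out 0.04 Å too long. C3-H5 runs from 1.64 Å at the transition state to 1.17 Å in the second minimum. The guess of 1.72 Å for C3-H5 in the transition structure came out 0.08 Å too long. Co5-C3 is 2.06 Å in the first minimum, 2.09 Å in the transition state and 2.20 Å in the second minimum. Co5-C6 is 2.05 Å in the transition state and 1.96 Å in the second minimum. C6-C3 comes to 1.41 Å at the saddle point, against 1.39 Å in the first minimum and 1.50 Å in the second minimum. The angle Co5-H5-C3 is 84° in the transition state. The alkene starts turned across the bond from Co5 to H5 and has not fully lined up at the saddle point. At the end H5 and C3 are held by Co5 in an agostic contact, which the drawing leaves out.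

One arrangement of the ligands was computed. The remaining steps of the cycle were left out. No other reactive group of the molecule was examined. The drawing fixed which carbon ends on cobalt, and the calculation did not choose it.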